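`C[CH:1]1[C:9](=O)[CH2:2]1`

Two groups stand out in the drawing of this step: a methyl group on C1 and a ketone oxygen on C9, the atom bonded to both C1 and C2, with C2 bearing H2 and one further hydrogen: `C[CH:1]1[C:9](=O)[CH2:2]1>>C[CH2:1][CH:2]=[C:9]=O`. The steps of one class all share one pattern of changing bonds between the same elements; in this step a carbon-hydrogen bond forms, a carbon-carbon bond breaks, a carbon-hydrogen bond breaks and a carbon-carbon single bond becomes a double bond; the members are steps that start from one molecule, taken from two public data sets and computed anew. The class takes in which changing bonds share an atom and leaves out all else in a structure; in size the members go up to 10 non-hydrogen atoms. The reactant is a cyclopropanone, its three-membered ring made of C1, C2 and C9, and C1 carries one hydrogen beside its methyl group. H2 passes from one ring carbon to the other: the C2-H2 bond breaks and the C1-H2 bond forms. In the same step the C1-C9 bond breaks, which opens the ring, and C2-C9 rises to a double bond. At the saddle point the reacting atoms C1, H2, C2 and C9 form a ring of four atoms. The product is an open-chain ketene, ethylketene. New in it is the cumulated arrangement in which C9 is double-bonded to both C2 and oxygen; C2 now bears one hydrogen, and C1 has become a methylene carrying the methyl group, which gives an ethyl chain on C2. Counted from the minimum at the reactant end of the path: electronic energies, gas phase, geometries from B3LYP-D3(BJ)/def2-SVP throughout. 56.1 kcal/mol at B3LYP/def2-SVP, 55.8 kcal/mol at B3LYP-D3(BJ)/def2-SVP: this step's barrier moves by -0.3 kcal/mol between the two. The 309 steps of its class computed alike show -0.2 kcal/mol in the median for that change, eight of ten between -0.6 kcal/mol and +0.3 kcal/mol: this step lies inside that span. In the median the class hardly moves, by -0.2 kcal/mol: what matters is the allowance; the barrier at B3LYP-D3(BJ)/def2-SVP of a next step computed alike is estimated by its barrier at B3LYP/def2-SVP with the class's median added, give or take 0.5 kcal/mol: the sum lay that near in eight of ten or more of the steps counted. Left as it stands, this step's 56.1 kcal/mol at B3LYP/def2-SVP lies 0.3 kcal/mol from its barrier at B3LYP-D3(BJ)/def2-SVP; with the median added the sum reads 55.9 kcal/mol and misses by 0.1 kcal/mol: within the allowance. The 309 steps counted include this step.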